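Which groups stand at the reacting atoms? In `COc1ccc(-[n:2]2[n:4][c:9](C)[o:3][c:6]2=O)cc1>>COc1ccc([N-:2][N+:4]#[C:9]C)cc1.O=[C:6]=[O:3]`, N2 carries an aryl ring with a methoxy group para to N2, C9 carries a methyl group, and C6 carries a carbonyl oxygen that has no label. N4 and O3 carry no group of their own.

As drawn, from left to right, this step is a loss of carbon dioxide from a 1,3,4-oxadiazol-2(3H)-one to a nitrile imine.

What is the molecule on the left? It is built around one five-membered ring, with the aryl ring attached to a ring nitrogen. Within that ring, N2 is bonded to N4 and C6, while C9 is bonded to N4 and O3, and O3 is also bonded to C6. The drawing puts no formal charge on any atom of this molecule.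

What stands on the right? There are two molecules. The nitrile imine `C[C:9]#[N+:4][N-:2]c1ccc(OC)cc1` is an open chain that runs from the methyl group through C9, N4 and N2 to the aryl ring. N4 bears a formal positive charge and N2 a formal negative charge. The other molecule, `O=[C:6]=[O:3]`, is carbon dioxide, made up of C6, O3 and the unlabelled oxygen.

Which bonds are gone, and which are new? Two bonds break: C9-O3 and N2-C6. No pair of atoms is bonded on the right that was not bonded on the left, so no bond is new. C6-O3 rises to a double bond, and C9-N4 rises from a double bond to a triple bond.

What partners do the reacting atoms have on the right? C9 is bonded to the methyl carbon and N4 alone, and N2 to the aryl ring and N4 alone. C6 is bonded to its two oxygens alone.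

Electronic energies in the gas phase are used throughout; by reaction energy is meant the difference between the separate, relaxed molecules of the two sides; both levels are run on one set of geometries, from B3LYP-D3(BJ)/def2-SVP.

From B3LYP-D3(BJ)/def2-SVP to B3LYP-D3(BJ)/def2-TZVP this step's reaction energy goes from 45.3 kcal/mol to 38.4 kcal/mol: a shift of -6.9 kcal/mol.

Over 111 counted steps of this class, shifts run from -7.9 kcal/mol to -6.9 kcal/mol in eight cases of ten, with a median of -7.5 kcal/mol; this step is among those counted and lies at the upper end of that span.

Given a further step of the class, its reaction energy at B3LYP-D3(BJ)/def2-SVP less 7.5 kcal/mol stands for the one at B3LYP-D3(BJ)/def2-TZVP, allowing 0.6 kcal/mol, as far as that span reaches from the median; what the margin covers is the shift's spread among the counted steps, not the error of either level.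

Worked on this step, 45.3 kcal/mol less 7.5 kcal/mol makes 37.8 kcal/mol; the calculation at B3LYP-D3(BJ)/def2-TZVP has 38.4 kcal/mol; 0.6 kcal/mol apart, inside the margin.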